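Let me look at what is drawn: `[CH2:2]=[N+:6]=[N-:5].COC[C:9]1=[CH:4]CCCC1>>COC[C@:9]12CCCC[C@H:4]1[N:5]=[N:6][CH2:2]2`. In the small molecule, C2 is a methylene end with two hydrogens, bonded to N6 and nothing else. N5 is the terminal nitrogen, bonded to N6 alone. In the other molecule, C9 and C4 are the two alkene carbons, and both belong to a six-membered ring. C9 carries the methoxymethyl group and has no hydrogen. C4 carries one hydrogen. The two alkene ends are therefore different.

As drawn, from left to right, this step is a 1,3-dipolar cycloaddition of a diazo compound to an alkene.

C2-C9 forms. N5-C4 forms. C2-N6 drops to a single bond, and C9-C4 drops to a single bond. In the drawn product, C9 has four carbon neighbours, and C4 holds N5, one hydrogen and two carbons.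

I need the saddle point between these two sides. The calculation locates it at B3LYP-D3(BJ)/def2-SVP in the gas phase, and there the reacting atoms form a ring of five atoms. The saddle point and the minima on both sides were optimised at that level. Every other level here is a single point on those geometries.

What is open? How high is the barrier? How far does the number differ from one level to the next? What does the whole step come to?

Before I start, I fix the ground rules: energies are given in electronic energy at B3LYP-D3(BJ)/def2-SVP in the gas phase and a barrier is counted from the separated molecules, unless something else is named.

Shifts come now, one level after another. I begin with the two levels that share a basis set.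

Set against B3LYP-D3(BJ)/def2-SVP, B3LYP/6-31G(d)//B3LYP-D3(BJ)/def2-SVP raises the barrier, counted from the separated molecules, by 6.9 kcal/mol; both barriers are in electronic energy in the gas phase.

Now I keep that basis set and change the functional.

Set against B3LYP-D3(BJ)/def2-SVP, M06-2X/6-31G(d)//B3LYP-D3(BJ)/def2-SVP raises the barrier, counted from the separated molecules, by 1.2 kcal/mol; both barriers are in electronic energy in the gas phase.

Two levels remain, and I go through them in turn.

Set against B3LYP-D3(BJ)/def2-SVP, ωB97X-D/def2-SVP//B3LYP-D3(BJ)/def2-SVP raises the barrier, counted from the separated molecules, by 3.2 kcal/mol; both barriers are in electronic energy in the gas phase.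

Set against B3LYP-D3(BJ)/def2-SVP, ωB97M-V/def2-TZVP//B3LYP-D3(BJ)/def2-SVP raises the barrier, counted from the separated molecules, by 4.0 kcal/mol; both barriers are in electronic energy in the gas phase.

Those are differences. Now the barriers themselves, in the same order. My reference is a 16.8 kcal/mol barrier at B3LYP-D3(BJ)/def2-SVP in the gas phase, in electronic energy, above the separated molecules. Then I write down a 23.7 kcal/mol barrier at B3LYP/6-31G(d)//B3LYP-D3(BJ)/def2-SVP in the gas phase, in electronic energy, above the separated molecules. The next level brings an 18.0 kcal/mol barrier at M06-2X/6-31G(d)//B3LYP-D3(BJ)/def2-SVP in the gas phase, in electronic energy, above the separated molecules. After that stands a 20.0 kcal/mol barrier at ωB97X-D/def2-SVP//B3LYP-D3(BJ)/def2-SVP in the gas phase, in electronic energy, above the separated molecules. The last entry is a 20.8 kcal/mol barrier at ωB97M-V/def2-TZVP//B3LYP-D3(BJ)/def2-SVP in the gas phase, in electronic energy, above the separated molecules.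

That leaves the two ends of the step, the two molecules on the left and `COC[C@]12CCCC[C@H]1N=NC2` on the right. I start again from the reference, with a -31.7 kcal/mol reaction energy at B3LYP-D3(BJ)/def2-SVP in the gas phase, in electronic energy, between the separate, relaxed molecules of the two sides. Then I note a -27.9 kcal/mol reaction energy at B3LYP/6-31G(d)//B3LYP-D3(BJ)/def2-SVP in the gas phase, in electronic energy, between the separate, relaxed molecules of the two sides. Next comes a -40.9 kcal/mol reaction energy at M06-2X/6-31G(d)//B3LYP-D3(BJ)/def2-SVP in the gas phase, in electronic energy, between the separate, relaxed molecules of the two sides. After that I have a -38.9 kcal/mol reaction energy at ωB97X-D/def2-SVP//B3LYP-D3(BJ)/def2-SVP in the gas phase, in electronic energy, between the separate, relaxed molecules of the two sides. The list closes with a -37.3 kcal/mol reaction energy at ωB97M-V/def2-TZVP//B3LYP-D3(BJ)/def2-SVP in the gas phase, in electronic energy, between the separate, relaxed molecules of the two sides.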